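`O=Cc1ccc(-[c:1]2[n:4][s:3][c:9](=O)[o:6]2)cc1>>O=Cc1ccc([C:1]#[N+:4][S-:3])cc1.O=[C:9]=[O:6]`

`CC(C)(C)c1ccc(-[c:1]2[n:4][s:3][c:9](=O)[o:6]2)cc1>>CC(C)(C)c1ccc([C:1]#[N+:4][S-:3])cc1.O=[C:9]=[O:6]`

Read from left to right, both reactions drawn here are of one class: each is a loss of carbon dioxide from a 1,3,4-oxathiazol-2-one to a nitrile sulfide.

The single change between the two structures is one group on the benzene ring: a formyl group in the formyl member, a tert-butyl group in the tert-butyl member. The rest of the drawing is the same, and one account of the chemistry serves both. Each starting material is a benzene ring with two groups para to each other: the changed group and a five-membered ring. The atoms of that ring run C1, N4, S3, C9, O6 and back to C1. C1 is the carbon bonded to the benzene ring, and it is double-bonded to the nitrogen N4. The sulfur S3 joins N4 to the carbonyl carbon C9, which also carries an unlabelled carbonyl oxygen.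

Two bonds break, C1-O6 and S3-C9, and the five-membered ring comes apart. C1-N4 rises to a triple bond, and C9-O6 rises to a double bond. The changed group stands para to the benzene carbon that holds C1: it sits on no reacting atom and on no atom next to one.

One product of each reaction is carbon dioxide, built from C9, O6 and the carbonyl oxygen. The other is the nitrile sulfide, which keeps the benzene ring and its group, with a formal positive charge on N4 and a formal negative charge on S3.

The two barriers have the same kind of zero: the reactant at its lowest located minimum; the geometries come from B3LYP-D3(BJ)/def2-SVP for both kinds of energy, the harmonic frequencies from the same level; a gap is called only where it is larger than 1.0 kcal/mol; the barriers are given at B3LYP-D3(BJ)/def2-SVP, in the gas phase, all of them; the free energies are for 298.15 K, each molecule taken as an ideal gas at 1 atm.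

In electronic energy the barrier is 34.4 kcal/mol for the formyl member and 33.5 kcal/mol for the tert-butyl member; the gap, 0.9 kcal/mol, is too close to call.

The formyl member comes to a barrier of 31.2 kcal/mol in free energy, the tert-butyl member to one of 29.8 kcal/mol: the tert-butyl member has the lower barrier, by 1.4 kcal/mol.

The change from electronic energy to free energy moves the formyl member's barrier by -3.2 kcal/mol and the tert-butyl member's by -3.7 kcal/mol; the tert-butyl member's barrier less the formyl member's makes a gap of -0.9 kcal/mol before the change and of -1.4 kcal/mol after, a move of 0.5 kcal/mol.

For the 189 pairs counted in this class, which 157 reactions make up, the median size of a barrier's move is 3.3 kcal/mol, that of a gap's move 0.2 kcal/mol; 0.5 kcal/mol or less is the move of eight gaps in ten; of the 73 pairs whose gap is called in electronic energy, the order in free energy is the same in 64, the reverse in none and too close to call in 9; this pair is one of those counted.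

Turning to a further pair of the class, the gap in electronic energy carries over to free energy as it is, within 0.5 kcal/mol in eight cases of ten; the barriers themselves move at least twice as far: 3.3 kcal/mol in the median against 0.2 kcal/mol; none of these numbers says how accurate the harmonic treatment is.

With 0.5 kcal/mol, the move of this pair's gap lies within the allowance of 0.5 kcal/mol; in electronic energy the two are too close to call; in free energy the tert-butyl member has the lower barrier.

How often such an estimate holds was counted on some computed cases of the class; for further cases it may hold less often.

With the geometries unchanged, a better level, ωB97M-V/def2-TZVP, gives electronic barriers of 42.5 kcal/mol for the formyl member and 41.0 kcal/mol for the tert-butyl member.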